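`CC(=O)c1ccc([C@@H:3]([CH3:6])[O:2][CH:8]=[O:9])cc1`

Besides a hydrogen, C3 of the ester `CC(=O)c1ccc([C@@H:3]([CH3:6])[O:2][CH:8]=[O:9])cc1` bears a benzene ring with an acetyl group in the para position, the methyl carbon C6 and the oxygen O2 of a formate. O2 is bonded to the formyl carbon C8, which holds the carbonyl oxygen O9, and H6 is one of the hydrogens on C6. The step as drawn is `CC(=O)c1ccc([C@@H:3]([CH3:6])[O:2][CH:8]=[O:9])cc1>>CC(=O)c1ccc([CH:3]=[CH2:6])cc1.[O:2]=[CH:8][OH:9]`. In it H6-O9 forms, while H6-C6 and C3-O2 break. C6-C3 rises to a double bond, O2-C8 rises to a double bond and C8-O9 drops to a single bond. The reacting atoms form a ring of six atoms at the transition state. As drawn, from left to right, this step is an ester pyrolysis (syn elimination of an acid from a carboxylic or carbonic ester).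

The forecaster reasoned that the barrier would reflect partial charge, with C3 becoming electron-poor and the leaving carboxylate taking negative charge. The aryl group on C3 should stabilise that positive character and lower the barrier relative to a simple alkyl ester. The para acetyl group was expected to counteract part of that stabilisation, and the forecaster thought the formate a slightly poorer proton acceptor than an acetate. The forecaster concluded that the barrier would lie a bit below that of an unactivated secondary ester. For the reaction energy, the forecaster reasoned from bond bookkeeping, with a carbon-oxygen and a carbon-hydrogen bond traded for a carbon-carbon pi bond and an oxygen-hydrogen bond. Conjugation of the new vinyl group with the ring and the acetyl carbonyl should add some stabilisation to the product. The forecaster expected the step to cost energy overall, and it reasoned that this conjugation would trim the cost.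

What follows is electronic energy at ωB97M-V/def2-TZVP on geometries from B3LYP-D3(BJ)/def2-SVP in the gas phase wherever nothing else is named, with each barrier counted from the reactant at its lowest located minimum. The calculation finds a barrier in electronic energy above the reactant at its lowest located minimum at ωB97M-V/def2-TZVP//B3LYP-D3(BJ)/def2-SVP in the gas phase that comes to 50.2 kcal/mol. The blind forecast of 43.0 kcal/mol for the barrier in electronic energy above the reactant at its lowest located minimum at ωB97M-V/def2-TZVP//B3LYP-D3(BJ)/def2-SVP in the gas phase lies 7.2 kcal/mol under the calculated value.

That barrier is one entry among several for a single saddle point. Keeping the structures of the saddle point and of the minima on both sides as B3LYP-D3(BJ)/def2-SVP gave them, the barrier in electronic energy above the reactant at its lowest located minimum in the gas phase is 43.8 kcal/mol at B3LYP-D3(BJ)/def2-SVP, 42.5 kcal/mol at B3LYP-D3(BJ)/def2-TZVP, 47.2 kcal/mol at PBE0-D3(BJ)/def2-SVP, 49.2 kcal/mol at ωB97X-D/def2-TZVP and 50.2 kcal/mol at ωB97M-V/def2-TZVP. Each entry can be set against the level that supplied the geometries. The first comparison stays within one functional: in electronic energy in the gas phase, the change from B3LYP-D3(BJ)/def2-SVP to B3LYP-D3(BJ)/def2-TZVP//B3LYP-D3(BJ)/def2-SVP lowers the barrier, counted from the reactant at its lowest located minimum, by 1.3 kcal/mol. The second changes the functional: in electronic energy in the gas phase, the change from B3LYP-D3(BJ)/def2-SVP to PBE0-D3(BJ)/def2-SVP//B3LYP-D3(BJ)/def2-SVP raises the barrier, counted from the reactant at its lowest located minimum, by 3.4 kcal/mol. The third changes functional and basis set: in electronic energy in the gas phase, the change from B3LYP-D3(BJ)/def2-SVP to ωB97X-D/def2-TZVP//B3LYP-D3(BJ)/def2-SVP raises the barrier, counted from the reactant at its lowest located minimum, by 5.4 kcal/mol.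

The step leads to `C=Cc1ccc(C(C)=O)cc1` and `O=CO`. The path ends with a reaction energy in electronic energy between the minima at the two ends of the path at ωB97M-V/def2-TZVP//B3LYP-D3(BJ)/def2-SVP in the gas phase that comes to 9.7 kcal/mol. The calculation also yields a reaction energy in electronic energy between the minima at the two ends of the path at B3LYP-D3(BJ)/def2-SVP in the gas phase that comes to 8.9 kcal/mol. The step carries a reaction energy in electronic energy between the separate, relaxed molecules of the two sides at ωB97M-V/def2-TZVP//B3LYP-D3(BJ)/def2-SVP in the gas phase that comes to 18.1 kcal/mol. The blind forecast of 10.0 kcal/mol for the reaction energy in electronic energy between the separate, relaxed molecules of the two sides at ωB97M-V/def2-TZVP//B3LYP-D3(BJ)/def2-SVP in the gas phase lies 8.1 kcal/mol under the calculated value.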